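`C/[CH:2]=[N+:9](/C)[O-:8].CO/[CH:7]=[CH:3]/C>>CO[C@@H:7]1[O:8][N:9](C)[C@H:2](C)[C@H:3]1C`

`C/[CH:2]=[N+:9](/C)[O-:8].C/[CH:3]=[CH:7]/C>>C[C@H:2]1[N:9](C)[O:8][C@@H:7](C)[C@@H:3]1C`

Read from left to right, both reactions drawn here are of one class: each is a 1,3-dipolar cycloaddition of a nitrone to an alkene.

One swap separates the two drawings: C7 of the alkene carries a methoxy group in the methoxy member and a methyl group in the methyl member. Everything else is shared. The nitrone is the same in both: C2 is double-bonded to N9, each of those two atoms bears a methyl group, and O8 is single-bonded to N9, with the positive formal charge on N9 and the negative one on O8. The alkene has its double bond between C3 and C7 and a methyl group on C3, which makes the methoxy member's alkene an enol ether and the methyl member's a butene.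

Two bonds form, C2-C3 and O8-C7, joining the ends of the nitrone to the ends of the alkene. No bond is drawn as breaking outright; C2-N9 drops to a single bond and C3-C7 drops to a single bond. The swapped group therefore sits directly on a reacting atom, C7. Each product is a saturated ring of five atoms, an isoxazolidine, running from C7 through O8, N9, C2 and C3 back to C7, with no formal charges left. Methyl groups stand on N9, C2 and C3 in both products, and C7 still bears the swapped group.

All barriers here are electronic energies from one level, B3LYP-D3(BJ)/def2-SVP; the two barriers have the same kind of zero: the separated molecules; one set of geometries, from the gas phase, serves both media; which barrier is the lower is said only for gaps over 1.0 kcal/mol. In the gas phase the calculation gives 9.2 kcal/mol for the methoxy member and 11.5 kcal/mol for the methyl member; the gap is 2.3 kcal/mol, and the lower barrier is the methoxy member's. The methoxy member's barrier stands at 11.2 kcal/mol and the methyl member's at 13.3 kcal/mol in a conductor-like polarizable continuum model of toluene; the methoxy member's is the lower by 2.1 kcal/mol. Set against the gas phase, the conductor-like model of toluene moves the methoxy member's barrier by +2.0 kcal/mol and the methyl member's by +1.8 kcal/mol: the gap (the methyl member's barrier less the methoxy member's) goes from +2.3 kcal/mol to +2.1 kcal/mol and so moves by 0.2 kcal/mol. Among 348 counted pairs that 443 reactions of the class form, barriers move by 1.7 kcal/mol in the median, gaps by 0.3 kcal/mol, each taken without its sign; in eight of ten pairs the gap moves by 0.5 kcal/mol at most; the order that is called in the gas phase, in 252 pairs, stands in the conductor-like model of toluene in 236, is turned round in none and is too close to call in 16; this pair is one of those counted. If a further pair of this class is in question, take the gap in the gas phase as the estimate of the gap in the conductor-like model of toluene, usually to within 0.5 kcal/mol; against a gap's 0.3 kcal/mol, a barrier's own median move is 1.7 kcal/mol: twice as much or more; these numbers leave aside how near the continuum model comes to the truth. Worked on this pair: a move of 0.2 kcal/mol, within the allowance of 0.5 kcal/mol; the order of the two holds, with the methoxy member the lower in the gas phase as in the conductor-like model of toluene.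

How often such an estimate holds was counted on some computed cases of the class; for further cases it may hold less often.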